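`C/[N:8]=[C:9](\C)[O:7][c:2]1cccc(C(=O)C(F)(F)F)c1`

Look at C2-N8 and C2-O7, the bond to be made and the bond to be broken, and find them in this reaction as drawn: `C/[N:8]=[C:9](\C)[O:7][c:2]1cccc(C(=O)C(F)(F)F)c1>>C[N:8]([C:9](C)=[O:7])[c:2]1cccc(C(=O)C(F)(F)F)c1`. As drawn, from left to right, this step is a Chapman rearrangement.

What do you have on the left? The reactant is an aryl imidate: O7 links the ring carbon C2 to C9, and C9 carries a methyl group and a double bond to N8. N8 carries a methyl group of its own. What do you have on the right? The product is a tertiary amide, in which N8 holds three carbons: its methyl group, the ring carbon C2 and the carbonyl carbon C9.

Now go through the changes atom by atom. What happens at C2? It starts bonded to O7 and ends bonded to N8, so C2-N8 forms and C2-O7 breaks: one new bond and one lost bond, both at the same ring carbon. What happens on the other side of the molecule? The atoms O7, C9 and N8 stay joined as a chain, and the two bonds within it exchange their roles: O7-C9 rises to a double bond, and C9-N8 drops to a single bond. Count the neighbours of C9 and you find the same three on both sides: O7, N8 and the methyl group.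

Which groups sit on or next to these atoms? The aryl group is a six-membered benzene ring. Both ring carbons next to C2 carry only hydrogen. The one substituent on the ring is a trifluoroacetyl group, a ketone carbonyl bearing a trifluoromethyl group, and it stands meta to C2, with one ring carbon between C2 and the carbon that bears it. Its atoms keep all their connections from left to right, and so do the two methyl groups, one on C9 and one on N8.

So you are looking at one aryl group passing from O7 to N8 within a single molecule, and an imidate becoming an amide. How high is the barrier on that path, and how far have the bonds come at its saddle point?

Energies are electronic, at B3LYP-D3(BJ)/def2-SVP in the gas phase, counted from the minimum at the reactant end of the path; how far a bond has come means the share made of its change in Wiberg bond order between the path's two ends. 38.9 kcal/mol is the barrier, -19.3 kcal/mol the reaction energy. At the saddle point C2-N8 measures 1.80 Å (bond order 0.53) and C2-O7 measures 1.67 Å (bond order 0.60). At the saddle point the two forming and breaking bonds have come 45% of their way on the mean; its class, 111 steps computed alike, has a median of 46%, with eight of ten from 45% to 47%: this step lies at the lower edge of that span, within a point of its end. Up to a reaction energy of -18.7 kcal/mol, their median, these steps make up the more downhill half, with saddle points at a median of 46%; the other half at 46%: within a point of each other: in this class the two halves do not part; this step is of the more downhill half. Its class beside two others computed alike, in the order of their median reaction energies; each gives that median and the median of how far the bonds have come at the saddle points: a 1,3-dipolar cycloaddition of a nitrile sulfide to an alkyne, 357 steps: -75.0 kcal/mol, 18%; this step's class, 111 steps: -18.7 kcal/mol, 46%; a retro-hetero-Diels-Alder loss of carbon dioxide from a 3,6-dihydro-2-pyranone to a diene, 482 steps: -0.4 kcal/mol, 53%. Eight of ten or more of the steps of this step's class keep within one point of its median; allow for as much on a next step of the class.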